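Which bonds have to be made and broken when this thiol meets this carbonyl oxide, `C[C:5](C)=[O+:3][O-:1].Brc1ccc(CC[SH:9])cc1>>C[C:5](C)([O:3][OH:1])[S:9]CCc1ccc(Br)cc1`?

The step drawn here, read from left to right, is an addition of the S-H bond of a single thiol molecule across a carbonyl oxide, computed in the gas phase.

Two bonds are new on the product side, C5-S9 and O1-H9, and one is gone, S9-H9. Let us take the left side one molecule at a time. The carbonyl oxide has a central carbon, C5, which carries two methyl groups and a double bond to O3. O3 bears a formal positive charge and is joined to the terminal oxygen, O1, which bears a formal negative charge. The three atoms C5, O3 and O1 form a chain, and its two ends are the atoms that take up new partners. The thiol is a benzene ring with a bromine atom on one carbon and, para to it, a chain of two methylene groups. That chain ends at S9, and S9 carries H9.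

On the right stands one neutral molecule in place of the two on the left. C5 has four neighbours there: the two methyl carbons, O3 and S9. C5-O3 drops to a single bond. H9 passes from S9 to O1, and the oxygen end becomes a hydroperoxide group, with O3 bonded to C5 and O1, and O1 bonded to O3 and the former H9. The formal charges on O3 and O1 are gone. S9 is now a thioether sulfur, bonded to C5 and to the methylene carbon of the chain.

All energies are electronic energies in the gas phase; both levels are run on one set of geometries, from B3LYP-D3(BJ)/def2-SVP; a reaction energy is the difference between the separate, relaxed molecules of the two sides.

The reaction energy of this step is -43.0 kcal/mol at M06-2X/def2-TZVP, -42.0 kcal/mol at ωB97M-V/def2-TZVP: a shift of +1.0 kcal/mol.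

For this class (92 counted steps), the same change of level shifts the reaction energy by +0.9 kcal/mol in the median, by +0.7 kcal/mol to +1.2 kcal/mol in eight of ten; this step is among those counted and lies inside that span.

For a further step of this class, the reaction energy at ωB97M-V/def2-TZVP is estimated as the one at M06-2X/def2-TZVP plus 0.9 kcal/mol, give or take 0.3 kcal/mol, as far as that span reaches from the median; that margin is on the change of level alone.

On this step: -43.0 kcal/mol plus 0.9 kcal/mol gives -42.1 kcal/mol; at ωB97M-V/def2-TZVP the calculation gives -42.0 kcal/mol, a gap of 0.1 kcal/mol, inside the margin; if the 0.9 kcal/mol is left out, the gap comes to 1.0 kcal/mol.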